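The bonds to make and break are read from the drawn step `FCC(F)(F)CC[OH:2].Cn1cc[n+:5]([C:7](C)=O)c1.CC(C)[C:9](=O)[O-:8]>>C[C:7](=O)[O:2]CCC(F)(F)CF.CC(C)[C:9](=O)[OH:8].Cn1cc[n:5]c1`: O2-C7 and H2-O8 form, C7-N5 and O2-H2 break. The step is an acyl transfer from an acyl imidazolium ion to an alcohol, with a carboxylate taking the proton. The acetyl methylimidazolium holds a five-membered ring with two nitrogens, one of them bearing a methyl group. N5 is the other ring nitrogen; it carries the formal positive charge and is bonded to C7, the carbonyl carbon of the acetyl group. O2 is the hydroxyl oxygen of the substrate, and two methylene groups separate it from the carbon that bears two fluorines. O8 is an oxygen of the isobutyrate and carries the formal negative charge; C9 is the carboxylate carbon bonded to it. H2 sits on O2 in the substrate and on O8 in the acid on the right of the drawing. On that side, N5 is a neutral ring nitrogen with no bond to C7, and O2 is the ester oxygen bonded to the acetyl group.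

At the transition state, how far does O2 stand from C7, how far does H2 stand from O2 and from O8, and how long is C7-N5? In the reactants, the bonds to be broken show a C7-N5 distance of 1.46 Å at the path's reactant end and an O2-H2 distance of 1.01 Å at the path's reactant end. The transition state has 1.99 Å for O2-C7 and 1.21 Å for H2-O8 and 1.50 Å for C7-N5 and 1.20 Å for O2-H2. The products show an O2-C7 length of 1.37 Å at the product end and an H2-O8 distance of 0.98 Å in the path's last minimum.

Here, GFN2-xTB provided the bond orders, of Wiberg's kind. What bond orders belong to the transition state? At C7, the new bond and the old one have O2-C7 with a bond order of 0.28 at the saddle point and C7-N5 with a bond order of 0.84. At H2, the two bonds to oxygen have O2-H2 with a bond order of 0.40 and H2-O8 with a bond order of 0.43. In the isobutyrate part, the optimised structure has C9-O8 with a bond order of 1.33.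

How high is this step, and what energy separates its two sides? OrbMol v2 (a neural network potential) yielded the energies and geometries. The potential was fitted to ωB97M-V with def2-TZVPD. A small network taught on like steps at the potential's target DFT level adjusted the electronic energies and left the geometries unchanged. Energies are gas-phase electronic energy, measured from the starting minimum; at the start of the path the molecules form one complex. The calculation returns a barrier that comes to 4.6 kcal/mol. The whole step comes with an energy of reaction of -19.4 kcal/mol from the first minimum to the last, the products staying together as one complex. Only one starting arrangement and conformer of the partners was followed. The electronic energies include no zero-point energy, while a hydrogen moves in this step. The path ends with the imidazole off the carbon, and a shallow adduct in between cannot be ruled out at the reference level.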